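For the step `C[S@:1](=[N:7]C(=O)C1CC1)[C:5](C)(C)[CH3:4]>>C[S:1][NH:7]C(=O)C1CC1.C[C:5](C)=[CH2:4]`, which bonds change, in what sequence, and how high is the barrier?

S1 carries a methyl group, is double-bonded to N7 and is single-bonded to C5. N7 bears an acyl group whose carbonyl carbon sits on a cyclopropane ring. C5 carries three methyl groups, and one of them, C4, holds H4. Reading the two sides of the reaction, H4-N7 forms, H4-C4 and C5-S1 break, S1-N7 drops to a single bond, and C4-C5 rises to a double bond.

The step drawn here, read from left to right, is a syn elimination of a sulfilimine over five centres, the nitrogen taking the beta hydrogen, giving an alkene and a sulfenamide.

From the structures one would expect N7 to act as an internal base and to reach over to H4 with C5-S1 lengthening. All of this should happen in one cyclic arrangement of S1, N7, H4, C4 and C5, so the forecaster concluded that the path would run in a single stage. The forecaster reasoned that the methyl groups on C5 would stabilise positive character there, and that the acyl group on N7 would slow the pick-up of H4 a little. The forecaster inferred its figure for the barrier from these influences. The forecaster expected H4-C4 to break ahead of the formation of H4-N7. The transition state should have a roughly midway geometry with H4 in transit, so the forecaster judged it central.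

For the energies that come next, the setting, unless another is named: electronic energy, B3LYP-D3(BJ)/def2-SVP, the gas phase, with a barrier measured from the minimum at the reactant end of the path. The bond orders are of Wiberg's kind, in the IAO basis.

On the climb, the bonds to watch are H4-N7, H4-C4 and C5-S1. Once 51% of the stretch of the path in which the bonds change lies behind, the electronic energy at B3LYP-D3(BJ)/def2-SVP in the gas phase has come to 18.9 kcal/mol above the minimum at the reactant end of the path; H4-N7 measures 1.69 Å (bond order 0.16), H4-C4 measures 1.15 Å (0.76), C5-S1 measures 2.37 Å (0.55). The blind forecast that the path would run in one stage holds: the path has a single stage.

Where does the transition state lie? The transition state is reached at 64% of the stretch of the path in which the bonds change. The blind forecast that the transition state would be central holds: judged by how far the bond changes have come at the transition state, 44% on average (under 40% early, over 60% late), the transition state is central; the per cent of the stretch says where it lies on the way, which is another measure.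

How high is that saddle point? The calculation gives a barrier that comes to 32.6 kcal/mol above the minimum at the reactant end of the path, in electronic energy at ωB97M-V/def2-TZVP//B3LYP-D3(BJ)/def2-SVP in the gas phase. The path's own energies yield a barrier that comes to 20.6 kcal/mol above the minimum at the reactant end of the path, in electronic energy at B3LYP-D3(BJ)/def2-SVP in the gas phase. The blind forecast of 26.0 kcal/mol for the barrier in electronic energy above the minimum at the reactant end of the path at B3LYP-D3(BJ)/def2-SVP in the gas phase came out 5.4 kcal/mol too high.

Do H4-C4 and H4-N7 change one after the other? The blind forecast that H4-C4 would change before H4-N7 along the path does not hold: along the path H4-C4 and H4-N7 change together. In figures, H4-N7 is half changed at 67% of the stretch of the path in which the bonds change, and H4-C4 is half changed at 67% of that stretch. On C5-S1, C5-S1 is half changed at 61% of that stretch. At the transition state, H4-N7 is less advanced than C5-S1.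

Past the saddle point, the bonds to read are again H4-N7, H4-C4 and C5-S1. Once 96% of the stretch of the path in which the bonds change lies behind, the electronic energy at B3LYP-D3(BJ)/def2-SVP in the gas phase has come to 0.0 kcal/mol above the minimum at the reactant end of the path; H4-N7 measures 1.03 Å (bond order 0.83), H4-C4 measures 1.93 Å (0.06), C5-S1 measures 2.73 Å (0.07).

The path goes on beyond the point at 96% of that stretch: the energy there is still 11.7 kcal/mol above the minimum at the product end of the path. Overall, the calculation gives a -11.7 kcal/mol reaction energy between the minima at the two ends of the path, in electronic energy at B3LYP-D3(BJ)/def2-SVP in the gas phase.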